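Look with me at `[H]/N=[C:6](/[N:3](C)[C:8]#C)[N:2](C)C` and read off what sits around the reacting atoms. C6 is the central carbon. It carries an imine nitrogen with its hydrogen, and two amine nitrogens, N2 and N3. N2 bears two methyl groups. N3 bears one methyl group and the alkyne carbon C8, whose triple bond ends in a hydrogen.

Now look at the products, `C[N:3]=[C:6]=N` and `C#[C:8][N:2](C)C`. What has happened? The ethynyl group has changed its nitrogen. N2-C8 forms and N3-C8 breaks, so C8 passes from N3 to N2. N2-C6 breaks as well, and that sets the dimethylamino group free of the central carbon. N3-C6 rises to a double bond, which leaves C6 doubly bonded to nitrogen on both sides.

Which atoms take part at the saddle point? N2, C8, N3 and C6, and there the reacting atoms form a ring of four atoms. The saddle point and the minima on both sides of it were optimised at B3LYP-D3(BJ)/def2-SVP. Every other level named below is a single point on those structures.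

Two questions are open, and you can put them to any barrier you read. How high is the climb to this saddle point? And how much does the answer depend on the level that is asked?

A word on conventions comes before any energy: unless something else is named, an energy here is an electronic energy at B3LYP-D3(BJ)/def2-SVP in the gas phase, and a barrier is counted from the minimum at the reactant end of the path.

Take the barriers, beginning with the geometry's own level. For the climb the calculation finds a barrier of 58.5 kcal/mol in electronic energy above the minimum at the reactant end of the path at B3LYP-D3(BJ)/def2-SVP in the gas phase. The next level in the row yields a barrier of 59.5 kcal/mol in electronic energy above the minimum at the reactant end of the path at M06-2X/def2-TZVP//B3LYP-D3(BJ)/def2-SVP in the gas phase. The third level puts in its place a barrier of 58.4 kcal/mol in electronic energy above the minimum at the reactant end of the path at ωB97M-V/def2-TZVP//B3LYP-D3(BJ)/def2-SVP in the gas phase.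

What about the energy between the two ends of the path? At the geometry's own level you find a reaction energy in electronic energy between the minima at the two ends of the path at B3LYP-D3(BJ)/def2-SVP in the gas phase that comes to 17.3 kcal/mol. The second level has a reaction energy in electronic energy between the minima at the two ends of the path at M06-2X/def2-TZVP//B3LYP-D3(BJ)/def2-SVP in the gas phase that comes to 17.7 kcal/mol. The third level has a reaction energy in electronic energy between the minima at the two ends of the path at ωB97M-V/def2-TZVP//B3LYP-D3(BJ)/def2-SVP in the gas phase that comes to 18.1 kcal/mol.

Now the shifts, in the same order of levels. For the second level, set against B3LYP-D3(BJ)/def2-SVP, M06-2X/def2-TZVP//B3LYP-D3(BJ)/def2-SVP moves the barrier, counted from the minimum at the reactant end of the path, by 1.0 kcal/mol, which counts as about the same, both in electronic energy in the gas phase. For the third level, set against B3LYP-D3(BJ)/def2-SVP, ωB97M-V/def2-TZVP//B3LYP-D3(BJ)/def2-SVP moves the barrier, counted from the minimum at the reactant end of the path, by 0.2 kcal/mol, which counts as about the same, both in electronic energy in the gas phase.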